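When an aldehyde takes two hydrogens from an alcohol in one step, what happens to the barrier if the ring on the aldehyde carbon changes from 3-cyanophenyl to 2-chlorophenyl?

The 3-cyanophenyl reaction as drawn is `CCC[CH2:6][OH:5].N#Cc1cccc([CH:7]=[O:8])c1>>CCC[CH:6]=[O:5].N#Cc1cccc([CH2:7][OH:8])c1`. H6 moves from C6 to C7 and H5 moves from O5 to O8. H6-C7 and H5-O8 form, while H6-C6 and O5-H5 break. C6-O5 rises to a double bond and C7-O8 drops to a single bond.

The other member keeps the alcohol `CCCCO` and takes the aldehyde `[O:8]=[CH:7]c1ccccc1Cl`. The group that varies therefore sits on C7 itself, an atom that gains a bond. In the 2-chlorophenyl member, the chlorine stands on a ring carbon directly beside the one that bears C7. In the 3-cyanophenyl member, one ring carbon lies between the carbon bearing the cyano group and the one that bears C7. Does this exchange on the ring move the barrier at all, and in which direction? Do the four bonds stand differently at the saddle point? Where does each reaction end?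

The barrier comes first. What follows is electronic energy at ωB97M-V/def2-TZVP on geometries from B3LYP-D3(BJ)/def2-SVP in the gas phase, with each barrier counted from the separated molecules, wherever nothing else is named. For this pair, from the 3-cyanophenyl member to the 2-chlorophenyl member the barrier in electronic energy above the separated molecules at ωB97M-V/def2-TZVP//B3LYP-D3(BJ)/def2-SVP in the gas phase goes down by 1.8 kcal/mol, from 26.5 kcal/mol to 24.7 kcal/mol.

Now the saddle points, one member at a time. The bond orders are of Wiberg's kind, in the IAO basis, at B3LYP-D3(BJ)/def2-SVP. The exchanged group is bonded to C7. How far has H6-C7 come at that carbon? What of H5-O8 on the neighbouring oxygen, and of the two breaking bonds, H6-C6 and O5-H5? In the calculation, at the transition state of the 3-cyanophenyl member, H6-C7, H5-O8, H6-C6 and O5-H5 are about equally far along. The second member's optimised structure gives the same kind of answer: at the transition state of the 2-chlorophenyl member, H6-C7, H5-O8, H6-C6 and O5-H5 are about equally far along.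

Where does the saddle point lie on the path? The transition state is central in both members.

How do the two structures compare, bond by bond? Set side by side, the two members are about the same in the H6-C7 distance, the H5-O8 distance, the H6-C6 distance, the O5-H5 distance, the share of its change in bond order that H6-C7 has made, the share of its change in bond order that H5-O8 has made, the share of its change in bond order that H6-C6 has made and the share of its change in bond order that O5-H5 has made, all at the transition state.

Where does each reaction end, once the separate products have relaxed? The 3-cyanophenyl reaction comes to a reaction energy for the 3-cyanophenyl member of 0.6 kcal/mol in electronic energy between the separate, relaxed molecules of the two sides at ωB97M-V/def2-TZVP//B3LYP-D3(BJ)/def2-SVP in the gas phase. The 2-chlorophenyl reaction comes to a reaction energy for the 2-chlorophenyl member of -0.4 kcal/mol in electronic energy between the separate, relaxed molecules of the two sides at ωB97M-V/def2-TZVP//B3LYP-D3(BJ)/def2-SVP in the gas phase.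

One further comparison remains, with the method that supplied the geometries. There, the barrier in electronic energy above the separated molecules at B3LYP-D3(BJ)/def2-SVP in the gas phase for the 2-chlorophenyl member, 16.5 kcal/mol, is lower than that for the 3-cyanophenyl member, 18.6 kcal/mol.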